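`CN(C)C(=O)C[C@:1]1([N:4](C)C)[N:8]=[N:6]1`

Between C1, N8 and N6, which bonds have to be made and which broken in `CN(C)C(=O)C[C@:1]1([N:4](C)C)[N:8]=[N:6]1>>CN(C)C(=O)C[C:1][N:4](C)C.[N:8]#[N:6]`? The step drawn here, read from left to right, is a loss of dinitrogen from a diazirine to a carbene.

C1-N8 and C1-N6 break, and neither stands on the product side. No bond forms between atoms that are apart in the reactant. N8 and N6 are joined on both sides. N8-N6 is drawn double in the reactant and triple in the product.

What is the molecule on the reactant side? It is a single neutral molecule built around a three-membered ring. The ring atoms are one carbon, C1, and two nitrogens, N8 and N6. Neither nitrogen of the ring bears a substituent. C1 bears two groups outside the ring: a dimethylamino group, attached through N4, and a methylene group that links C1 to the carbonyl carbon of a dimethylamide group.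

What stands on the product side? There are two separate molecules. One is dinitrogen, made up of N8 and N6 alone. The other is the carbene, a neutral open chain. Its C1 has two neighbours, N4 and the methylene carbon, and the dimethylamide group stands at the far end of that methylene.

One set of geometries, optimised at B3LYP-D3(BJ)/def2-SVP, serves both levels; reaction energies are differences between the separate, relaxed molecules of the two sides; all energies are electronic energies in the gas phase. From M06-2X/def2-TZVP to ωB97M-V/def2-TZVP this step's reaction energy goes from -21.2 kcal/mol to -22.7 kcal/mol: the reaction energy shifts by -1.5 kcal/mol. Within the class, over 107 counted steps, the median shift is -2.6 kcal/mol, with eight of ten between -2.9 kcal/mol and -1.8 kcal/mol; this step, one of those counted, lies over that span. On a further step of the class, take 2.6 kcal/mol off its reaction energy at M06-2X/def2-TZVP to estimate the one at ωB97M-V/def2-TZVP; 0.8 kcal/mol is the margin, that span's farthest reach from its median; the margin is on the shift between the two levels alone, not on how accurate either level is. For this step the rule yields -21.2 kcal/mol less 2.6 kcal/mol, that is -23.8 kcal/mol, where ωB97M-V/def2-TZVP gives -22.7 kcal/mol, 1.1 kcal/mol away, outside the margin.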